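Student: How does an open chain with charges on neighbouring atoms close to a neutral ring, and where along the path does the energy peak?

Tutor: Let us begin at the reactant end of the path and read the structures with care, atom by atom. This is the reaction, with labels on the reacting atoms: `Cc1ccc([C:3]#[N+:5][CH-:2][C:8](C)=[CH2:6])cc1>>Cc1ccc([C:3]2=[N:5][CH:2]=[C:8](C)[CH2:6]2)cc1`. The step drawn here, read from left to right, is a 1,5-electrocyclisation of a C-vinyl nitrile ylide.

On the left, C3 carries a benzene ring with a methyl group on it, and C3 is joined by a triple bond to N5. N5 bears a formal positive charge. Its other neighbour, C2, bears a formal negative charge and one hydrogen. C2 is joined to C8, and C8 carries a methyl group and a double bond to the methylene end C6. So the atoms C3, N5, C2, C8 and C6 make an open chain, with C3 and C6 at its two ends.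

On the right, the formal charges are gone, and the product holds a five-membered ring. One bond forms: C3-C6. C8-C6 drops to a single bond, and C2-C8 rises to a double bond. C3-N5 is drawn triple on the left and double on the right.

To follow all this in numbers, we need two conventions. Throughout, energies are given in electronic energy at B3LYP-D3(BJ)/def2-SVP in the gas phase, unless something else is named, and a barrier is counted from the minimum at the reactant end of the path. For the bonds, the bond orders are of Wiberg's kind, in the IAO basis.

Now we can walk along the path. The path has a single stage. Where on it does the transition state lie? The transition state comes at 32% of the stretch of the path in which the bonds change. How far has the bond change come at that point? Judged by how far the bond change has come at the transition state, 25% (under 40% early, over 60% late), the transition state is early; the per cent of the stretch says where it lies on the way, which is another measure. And how high is the climb to it? The calculation gives a barrier above the minimum at the reactant end of the path, in electronic energy at B3LYP-D3(BJ)/def2-SVP in the gas phase that comes to 11.3 kcal/mol. Beside that figure stands a barrier above the minimum at the reactant end of the path, in electronic energy at ωB97M-V/def2-TZVP//B3LYP-D3(BJ)/def2-SVP in the gas phase that comes to 9.5 kcal/mol.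

To see this point in the atoms themselves, look at C3 and C6, the two ends of the chain. Once 32% of the stretch of the path in which the bonds change lies behind, the electronic energy at B3LYP-D3(BJ)/def2-SVP in the gas phase has come to 11.3 kcal/mol above the minimum at the reactant end of the path; C3-C6 measures 2.45 Å (bond order 0.31). At what point of the stretch has C3-C6 made half of its change? C3-C6 has made half of its change by 51% of the stretch of the path in which the bonds change.

Now stay with C3 and C6 for one further point of the path. Once 96% of the stretch of the path in which the bonds change lies behind, the electronic energy at B3LYP-D3(BJ)/def2-SVP in the gas phase has come to 25.1 kcal/mol below the minimum at the reactant end of the path; C3-C6 measures 1.69 Å (bond order 0.94).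

At 96% of that stretch the path is not yet at its end: the energy there lies 18.6 kcal/mol above the minimum at the product end of the path. The step has a -43.7 kcal/mol reaction energy between the minima at the two ends of the path, in electronic energy at B3LYP-D3(BJ)/def2-SVP in the gas phase. This step's reaction energy is better taken from ωB97M-V/def2-TZVP, which on the same geometries gives -50.9 kcal/mol.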